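Bonds to make and bonds to break: you read them off the step as drawn, `c1ccc2c([C:6](c3c[nH]c4ccccc34)=[CH2:9])c[nH]c2c1.C1CC[CH:7]CC1>>c1ccc2c([C:6](c3c[nH]c4ccccc34)[CH2:9][CH:7]3CCCCC3)c[nH]c2c1`. C9-C7 forms, joining the methylene carbon C9 of the substrate to the radical carbon C7 of the cyclohexyl radical. C9-C6 becomes single. The drawing has no bond that breaks outright. As drawn, the step is an addition of a carbon radical at the methylene end of a vinyl arene.

What sits on the reacting atoms? C9 carries two hydrogens and is joined to C6. C6 carries the two indole rings. C7 carries one hydrogen and two ring carbons. In the product, C6 is the radical carbon, bonded to both indole rings and to C9.

So what do you want to know? How far apart are C9 and C7 at the saddle point? How far has C9-C6 stretched there? How large is the barrier, and where does the step finish?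

Take the forming bond. The transition state shows C9-C7 at 2.35 Å in the transition structure. In the product, the calculation yields C9-C7 at 1.54 Å at the end of the path. And C9-C6? The three pictures give C9-C6 measuring 1.34 Å at the reactant end, a C9-C6 distance of 1.36 Å at the saddle and a C9-C6 distance of 1.50 Å at the path's product end.

Now for the energies: barriers start from the complex of both partners, in gas-phase electronic energy. A neural network potential named OrbMol v2 gave the coordinates and energies. How high is the climb? For this step the calculation yields a 6.2 kcal/mol barrier. And the finish? The step closes with a -33.3 kcal/mol reaction energy, from the first minimum to the last. The start is one located arrangement of the partners, in one conformer, which need not be the lowest. The potential was fitted to ωB97M-V with def2-TZVPD.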